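How far along its path does the saddle point lie when the silyl group of this ester moves over to oxygen, and where does that place the step among its like?

Start with the bonds, read off the labels of the reaction as drawn, `CCO[C:9](=[O:1])[CH2:7][SiH:3](C)C>>CCO[C:9]([O:1][SiH:3](C)C)=[CH2:7]`: Si3-O1 has to be made and Si3-C7 has to be broken.

As drawn, from left to right, this step is a 1,3-shift of a silyl group from carbon to oxygen.

Take the left side atom by atom. The reactant, `CCO[C:9](=[O:1])[CH2:7][SiH:3](C)C`, is an ethyl ester. Its carbonyl carbon is C9 and its carbonyl oxygen is O1. C9 also carries the ethoxy oxygen, which links it to the ethyl group, and its third neighbour is C7. C7 is a methylene carbon, with two hydrogens, standing between C9 and the silicon atom Si3. Si3 carries two methyl groups and one hydrogen, and its fourth bond goes to C7. The reactant is thus an ester with a dimethylsilyl group on the carbon next to its carbonyl group.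

Now the right side. The product, `[CH2:7]=[C:9](OCC)[O:1][SiH:3](C)C`, is a ketene acetal. C9 carries two oxygens, the ethoxy oxygen and O1, and a double bond to C7, which has become a terminal methylene group. O1 is bonded to both C9 and Si3, and the dimethylsilyl group therefore sits on oxygen.

Go through the changes one at a time. Si3-O1 forms. Si3-C7 breaks. C7-C9 rises to a double bond. C9-O1 drops to a single bond. That is two bonds drawn as forming or breaking and two that change their order, all among the labelled atoms Si3, O1, C9 and C7. The remaining groups travel along as they are: the ethoxy group stays on C9, the two hydrogens stay on C7, and the two methyl groups and the hydrogen stay on Si3. Silicon keeps these three substituents and exchanges its fourth partner, carbon C7 for oxygen O1.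

Energies are electronic, at B3LYP-D3(BJ)/def2-SVP in the gas phase, counted from the minimum at the reactant end of the path; how far a bond has come means the share made of its change in Wiberg bond order between the path's two ends.

This step's barrier is 38.4 kcal/mol and its reaction energy +8.5 kcal/mol.

The saddle point in numbers: Si3-O1 1.95 Å (bond order 0.43) and Si3-C7 2.27 Å (bond order 0.39).

At the saddle point the two forming and breaking bonds have come 55% of their way on the mean; its class, 136 steps computed alike, has a median of 54%, with eight of ten from 52% to 55%: this step lies at the upper edge of that span, within a point of its end.

Cut in two at their median reaction energy, -7.9 kcal/mol, these steps stand so: the more downhill half has its saddle points at a median of 53%, the other half at 54%: within a point of each other: in this class the two halves do not part; this step is of the less downhill half.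

Its class beside two others computed alike, in the order of their median reaction energies; each gives that median and the median of how far the bonds have come at the saddle points: 44 steps of the kind an uncatalysed four-centre hydrosilylation of a carbonyl group: -36.5 kcal/mol, 42%; 131 steps of the kind a transfer of two hydrogens from formic acid to a carbonyl group, drawn as one step: -17.1 kcal/mol, 42%; this step's own class, 136 steps: -7.9 kcal/mol, 54%.

Within 2 points of the median of this step's class: there lie eight of ten or more of its steps, and so much a next step of the class has to allow for.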